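Student: Here is the step, `CC(C)C[C:2]#[CH:8].C[S:9][OH:1]>>CC(C)C/[CH:2]=[CH:8]/[S@@:9](C)=[O:1]`. How does the hydrogen get from oxygen to carbon?

Tutor: Let us make that sharper: when H1 leaves O1 for C2, does C8-S9 form in the same single passage, or does the path stop somewhere on the way? Start with the drawing. Partner A is `[CH:8]#[C:2]CC(C)C`, which bears C2 and C8, and partner B is `C[S:9][OH:1]`, which bears O1, H1 and S9. The step drawn here, read from left to right, is a syn addition of a sulfenic acid to an alkyne over five centres, giving the vinyl sulfoxide. C2 bears the isobutyl group, and C8 is the alkyne end that carries one hydrogen. S9 bears a methyl group and O1, and O1 carries H1. Two bonds form, C2-H1 and C8-S9, and O1-H1 breaks. In the drawn product, C2 and C8 are joined by a double bond in place of the triple bond, and O1 and S9 by a double bond in place of the single bond.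

What does the saddle point look like? The optimised structure has 1.45 Å for C2-H1 and 2.34 Å for C8-S9 and 1.16 Å for O1-H1 at the transition state. The ends of the path have O1-H1 at 0.97 Å at the reactant end of the path, C2-H1 at 1.10 Å at the product end of the path and C8-S9 at 1.81 Å. The motion across the saddle point belongs to a single imaginary frequency of 898i cm-1. C2-H1 makes up 55% of the stretching of the three forming and breaking bonds in the imaginary mode, and O1-H1 makes up 44% of the stretching of the three forming and breaking bonds in the imaginary mode. C8-S9 makes up 1% of the stretching of the three forming and breaking bonds in the imaginary mode.

How far has each bond come? The charges are IAO charges and the bond orders are of Wiberg's kind, in the IAO basis, at B3LYP-D3(BJ)/def2-SVP. C2-H1 stands at 37% of its change in bond order at the transition state, and O1-H1 stands at 38% of its change in bond order. At the transition state, O1-H1 and C2-H1 are about equally far along, and along the path O1-H1 and C2-H1 change together. C8-S9 stands at 47% of its change in bond order at the transition state. Now your question about the passage: along the path the bonds change in one stage. As for its place between the two ends, this is a central transition state.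

Which partner gives electrons on the way up? In the calculation, partner B has given up 0.17 e of charge at the transition state, and partner A has taken up 0.17 e of charge at the transition state.

How high is the climb? The level is ωB97M-V/def2-TZVP//B3LYP-D3(BJ)/def2-SVP in the gas phase, the energies are given in electronic energy with zero-point energy and a barrier is counted from the complex of the two partners, unless something else is named. To cross the saddle point, the pair faces a 19.9 kcal/mol barrier in electronic energy with zero-point energy above the complex of the two partners at ωB97M-V/def2-TZVP//B3LYP-D3(BJ)/def2-SVP in the gas phase. What does it cost to bend each partner into shape? The electronic distortion energy of partner A at B3LYP-D3(BJ)/def2-SVP in the gas phase, 18.8 kcal/mol, and that of partner B, 19.2 kcal/mol, are about the same. Against that cost stands an electronic interaction energy of -27.4 kcal/mol between the two distorted partners at the transition state at B3LYP-D3(BJ)/def2-SVP in the gas phase.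

Where does the step end? The calculation gives a reaction energy of -21.1 kcal/mol in electronic energy with zero-point energy between the minima at the two ends of the path at ωB97M-V/def2-TZVP//B3LYP-D3(BJ)/def2-SVP in the gas phase.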